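What can be trusted before any energy is named? Only the drawing, so start there: `CC[S:5]C.Fc1cc(F)cc([C:8](=[O:4])[O:2][OH:7])c1>>CC[S@:5](C)=[O:7].Fc1cc(F)cc([C:8]([OH:4])=[O:2])c1`. On the left, S5 carries a methyl group and an ethyl group and has no bond to oxygen. O7 carries H7 and is bonded to O2. O2 is bonded to C8, and C8 also bears O4 and a benzene ring with two fluorine atoms.

As drawn, from left to right, this step is an oxidation of a sulfide or thiophene at sulfur by a peracid.

What must change to get from one side to the other? Two bonds form and two break: S5-O7 forms and H7-O4 forms, while O7-H7 and O7-O2 break. In the acid that remains, O2-C8 rises to a double bond and C8-O4 drops to a single bond. The saddle point and the minima on both sides were optimised at B3LYP-D3(BJ)/def2-SVP; every other level is a single point on those structures. Two questions stay open. How high is the saddle point, and from which zero? And how far does that figure differ from level to level?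

What follows is electronic energy at B3LYP-D3(BJ)/def2-SVP in the gas phase wherever nothing else is named, with each barrier counted from the separated molecules. The calculation gives a barrier in electronic energy above the separated molecules at B3LYP-D3(BJ)/def2-SVP in the gas phase that comes to 1.5 kcal/mol. A sceptic asks next what happens when the two molecules have already met. That count brings a barrier in electronic energy above the complex of the two partners at B3LYP-D3(BJ)/def2-SVP in the gas phase that comes to 12.6 kcal/mol. Counted from the complex of the two partners the barrier in electronic energy at B3LYP-D3(BJ)/def2-SVP in the gas phase is 11.1 kcal/mol higher than counted from the separated molecules. The depth of the complex is no sharp number here: in a double-zeta basis close partners borrow each other's basis functions, and that lowers both the complex and the transition state by a few kcal/mol against the separated molecules.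

Now the other levels. What does each single point make of the same saddle point and the same minima? The first brings a barrier in electronic energy above the separated molecules at ωB97X-D/def2-SVP//B3LYP-D3(BJ)/def2-SVP in the gas phase that comes to 11.3 kcal/mol. The second brings a barrier in electronic energy above the separated molecules at ωB97X-D/6-311+G(d,p)//B3LYP-D3(BJ)/def2-SVP in the gas phase that comes to 9.5 kcal/mol.

The two ends of the step deserve the same scrutiny. What does the whole change from the left side to the right side amount to? The step as drawn carries a -32.5 kcal/mol reaction energy in electronic energy between the separate, relaxed molecules of the two sides at B3LYP-D3(BJ)/def2-SVP in the gas phase. The first single point brings a -32.7 kcal/mol reaction energy in electronic energy between the separate, relaxed molecules of the two sides at ωB97X-D/def2-SVP//B3LYP-D3(BJ)/def2-SVP in the gas phase. The second brings a -36.1 kcal/mol reaction energy in electronic energy between the separate, relaxed molecules of the two sides at ωB97X-D/6-311+G(d,p)//B3LYP-D3(BJ)/def2-SVP in the gas phase.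

One thing remains to be pinned down: how far does each single-point barrier stand from the barrier of the optimisation itself? For the first of the two, going from B3LYP-D3(BJ)/def2-SVP to ωB97X-D/def2-SVP//B3LYP-D3(BJ)/def2-SVP, in electronic energy in the gas phase, raises the barrier, counted from the separated molecules, by 9.9 kcal/mol. For the second, going from B3LYP-D3(BJ)/def2-SVP to ωB97X-D/6-311+G(d,p)//B3LYP-D3(BJ)/def2-SVP, in electronic energy in the gas phase, raises the barrier, counted from the separated molecules, by 8.0 kcal/mol. Outside that comparison, ωB97M-V/def2-TZVP, which benchmarks usually find more accurate, gives this step a reaction energy of -45.8 kcal/mol on the same geometries.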